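In `Clc1ccccc1/[CH:5]=[CH:2]/[CH2:4][O:8][C:9](C(Cl)(Cl)Cl)=[NH:6]>>Clc1ccccc1[C@H:5]([NH:6][C:9](C(Cl)(Cl)Cl)=[O:8])[CH:2]=[CH2:4]`, the bond to be made is N6-C5 and the bond to be broken is O8-C4.

As drawn, from left to right, this step is a [3,3]-sigmatropic rearrangement of an allylic imidate to an amide (the Overman type).

What is the starting molecule? It is the trichloroacetimidate of an allylic alcohol. O8 links C4 to C9, and C9 carries a double bond to N6.

What sits at the reacting atoms? C4 is a methylene carbon joined to O8 and to C2. C2 and C5 are the two carbons of a trans double bond, and each has one hydrogen. C5 also bears an ortho-chlorophenyl group. C9 bears a trichloromethyl group, and N6 bears one hydrogen.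

Which further bonds change in the drawing? C2-C5 drops to a single bond, and C4-C2 rises to a double bond. N6-C9 drops to a single bond, and C9-O8 rises to a double bond.

What is new in the product? It is a secondary trichloroacetamide with a terminal vinyl group made of C2 and C4. C5 now bears N6 and is a stereocentre, drawn as one configuration.

What shape do the reacting atoms take between the two structures? At the saddle point the calculation finds them in a ring of six atoms, a chair.

On geometries from B3LYP-D3(BJ)/def2-SVP throughout: electronic energies in the gas phase, with barriers from the reactant at its lowest located minimum.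

-1.7 kcal/mol: by so much this step's barrier moves from B3LYP-D3(BJ)/def2-SVP, 28.5 kcal/mol, to B3LYP-D3(BJ)/def2-TZVP, 26.8 kcal/mol. Its class, 211 steps computed alike, has a median of -1.4 kcal/mol for that change, with eight of ten from -2.4 kcal/mol to 0.0 kcal/mol: this step lies inside that span. For a next step computed alike expect the barrier at B3LYP-D3(BJ)/def2-TZVP within 1.4 kcal/mol of its barrier at B3LYP-D3(BJ)/def2-SVP plus the class's median: in the class itself that held for eight of ten or more of the steps. With nothing added this step's barrier at B3LYP-D3(BJ)/def2-SVP lies 1.7 kcal/mol from the one at B3LYP-D3(BJ)/def2-TZVP; the class's median brings it to 27.1 kcal/mol, which is 0.3 kcal/mol off: within the allowance. This step is itself among the 211 steps counted. This step's barrier is better taken from ωB97M-V/def2-TZVP, which on the same geometries gives 34.4 kcal/mol.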